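Study notes, structures first, starting with what sits on the atoms that react: `CC(=O)[N-:1][N+:4](C)=[CH2:3].C[C:6](C)=[CH2:2]>>CC(=O)[N:1]1[N:4](C)[CH2:3][C:6](C)(C)[CH2:2]1`. As drawn, from left to right, this step is a 1,3-dipolar cycloaddition of an azomethine imine to an alkene.

In the azomethine imine, N1 carries the formal negative charge and an acetyl group. N4 is bonded directly to N1, carries the formal positive charge and one methyl group, and is double-bonded to C3. C3 is a methylene end, with two hydrogens and no other substituent. So the reacting chain runs N1, N4, C3, with the acetyl group at one end and an unsubstituted methylene at the other. The alkene has two different ends: C2 is a methylene end with two hydrogens, and C6 holds two methyl groups and no hydrogen.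

Now the bonds. Two bonds form in this step: C3-C6 joins the methylene end of the chain to the alkene carbon with the two methyl groups, and N1-C2 joins the acetyl-bearing nitrogen to the methylene end of the alkene. C3-N4 drops to a single bond, and C6-C2 drops to a single bond. The bond between the two nitrogens stays in place.

The product is a neutral five-membered ring with the two nitrogens side by side. N1 now bears the acetyl group and C2, N4 bears its methyl group and C3, and C6 has four carbon neighbours, its two methyl groups among them.

Gas phase, electronic energies, barriers from the separated molecules; the geometries come from B3LYP-D3(BJ)/def2-SVP. -9.5 kcal/mol: by so much this step's barrier moves from B3LYP/def2-SVP, 19.6 kcal/mol, to B3LYP-D3(BJ)/def2-SVP, 10.1 kcal/mol. Its class, 95 steps computed alike, has a median of -9.6 kcal/mol for that change, with eight of ten from -10.3 kcal/mol to -8.2 kcal/mol: this step lies inside that span. Add the class's median to a barrier at B3LYP/def2-SVP: in eight of ten or more of these steps the sum lay within 1.4 kcal/mol of the barrier at B3LYP-D3(BJ)/def2-SVP; on a next step of the class allow for as much. This step's own sum, 10.0 kcal/mol, misses its barrier at B3LYP-D3(BJ)/def2-SVP by 0.1 kcal/mol: within the allowance; taken as it is, the barrier at B3LYP/def2-SVP misses that at B3LYP-D3(BJ)/def2-SVP by 9.5 kcal/mol; this step is itself among the 95 steps counted.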